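Start with what is drawn. The reactant `O=[CH:5][NH:3]C[CH:7]=O` carries two carbonyl groups. N3 bears a formyl group, whose carbon is C5, and a methylene group. That methylene leads on to an aldehyde, whose carbon is C7 and whose hydrogen is H7. The products are the three-membered ring `O=[C:7]1C[NH:3]1` and the small carbonyl compound `O=[CH2:5]`. Four bonds change in this one step. N3-C7 forms, which closes the ring of N3, the methylene carbon and C7. C5-H7 forms as well. C7-H7 breaks, and N3-C5 breaks, which sets the formyl carbon free with its new hydrogen. The four reacting atoms N3, C7, H7 and C5 make up a ring of four atoms at the transition state.

What would one expect from these structures alone? The forecaster reasoned that the lone pair on N3 is tied up in the formyl group, so that N3 should be a poor nucleophile toward C7. It thought that H7 would have to cross as a hydride through an awkward, bent arrangement. On both counts the forecaster expected a very costly climb. The forecaster judged that the small ring and its partner should lie well above the open chain, so that the transition state should look like the products. On the sequence, the forecaster pictured N3 leaning toward C7, and it thought that this would push H7 across to C5. The forecaster reasoned that N3-C5 would let go only once C5 had taken up the hydrogen and become tetrahedral. It therefore expected the hydrogen transfer to come before the cleavage at nitrogen, and it expected a path with two recognisable stages through one transition state.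

Now to the path itself. Two conventions come in here: barriers are counted from the minimum at the reactant end of the path; unless something else is named they are given in electronic energy, in the gas phase, at B3LYP-D3(BJ)/def2-SVP; and the bond orders are of Wiberg's kind, in the IAO basis.

At the reactant end, the things to look at are the gap between N3 and C7 and the place of H7. According to the calculation, 2% into the stretch of the path in which the bonds change, the electronic energy at B3LYP-D3(BJ)/def2-SVP in the gas phase stands at 26.1 kcal/mol above the minimum at the reactant end of the path; C5-H7 is 2.28 Å long (bond order 0.01), N3-C7 is 2.04 Å long (0.14), C7-H7 is 1.12 Å long (0.88), N3-C5 is 1.39 Å long (1.12).

How high is the top? The calculation gives a barrier of 89.8 kcal/mol in electronic energy above the minimum at the reactant end of the path at B3LYP-D3(BJ)/def2-SVP in the gas phase. A second functional on the same geometries gives a barrier of 92.4 kcal/mol in electronic energy above the minimum at the reactant end of the path at ωB97M-V/def2-TZVP//B3LYP-D3(BJ)/def2-SVP in the gas phase. On the height, the blind forecast of 70.0 kcal/mol for the barrier in electronic energy above the minimum at the reactant end of the path at B3LYP-D3(BJ)/def2-SVP in the gas phase came out 19.8 kcal/mol too low.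

Where on the path does the top stand? According to the calculation, the transition state lies at 58% of the stretch of the path in which the bonds change. On its position, the blind forecast that the transition state would be late holds: judged by how far the bond changes have come, the transition state is late.

The next thing to look at is how the two breaking bonds stand at that top. The calculation finds that at the transition state, N3-C5 is less advanced than C7-H7. On the sequence along the whole path, the blind forecast that C7-H7 would change before N3-C5 along the path has the numbers leaning in its favour: they put C7-H7 ahead, though not by enough on every measure for a firm call. On the shape of the path, the forecast that the path would run in two stages does not hold: the path runs in one stage.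

What remains is the product end, where the new ring bond and the parting formyl carbon are the places to check. There the calculation has it that 99% into the stretch of the path in which the bonds change, the electronic energy at B3LYP-D3(BJ)/def2-SVP in the gas phase stands at 64.8 kcal/mol above the minimum at the reactant end of the path; C5-H7 is 1.12 Å long (bond order 0.90), N3-C7 is 1.37 Å long (1.06), C7-H7 is 2.28 Å long (0.01), N3-C5 is 2.07 Å long (0.21).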